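`C[C:1]#[N+:9][O-:7].CC/[CH:2]=[CH:5]/C=O>>CC[C@H:2]1[C:1](C)=[N:9][O:7][C@@H:5]1C=O`

`[CH:1]#[N+:9][O-:7].CC/[CH:2]=[CH:5]/C=O>>CC[C@@H:2]1[CH:1]=[N:9][O:7][C@H:5]1C=O`

Read from left to right, both reactions drawn here are of one class: each is a 1,3-dipolar cycloaddition of a nitrile oxide to an alkene.

The methyl member and the hydrogen member share one alkene, an open-chain unsaturated aldehyde. Its double bond joins C2 and C5; C2 carries an ethyl group, C5 carries the aldehyde group, and the two groups stand trans across the double bond. The other partner in each reaction is a nitrile oxide, a chain of C1, N9 and O7 with a triple bond between C1 and N9, a positive formal charge on N9 and a negative formal charge on O7. In both reactions two bonds form: C1-C2 joins the carbon end of the nitrile oxide to the alkene, and O7-C5 joins its oxygen end to the other alkene carbon. No bond breaks outright as drawn: C2-C5 drops to a single bond, and C1-N9 becomes a double bond. The one group that differs stands on C1, an atom that gains a bond: the methyl member has a methyl group there, the hydrogen member a hydrogen atom. In each product, C1, C2, C5, O7 and N9 form a five-membered ring that keeps the ethyl group on C2 and the aldehyde group on C5.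

Both kinds of energy rest on the geometries computed at B3LYP-D3(BJ)/def2-SVP, and the harmonic frequencies are computed there too; for either member a barrier is the height above the separated molecules; the level B3LYP-D3(BJ)/def2-SVP and the gas phase apply to every barrier here; two barriers that lie 1.0 kcal/mol or less apart count as too close to call; a zero-point-corrected energy holds the electronic energy and the zero-point energy of the harmonic vibrations. In electronic energy one finds a barrier of 8.5 kcal/mol for the methyl member and of 9.3 kcal/mol for the hydrogen member; at 0.8 kcal/mol apart the two are too close to call. In the zero-point-corrected energy, the methyl member has a barrier of 9.5 kcal/mol and the hydrogen member one of 10.8 kcal/mol, a gap of 1.3 kcal/mol with the methyl member as the lower. With the change of the kind of energy the methyl member's barrier moves by +1.0 kcal/mol and the hydrogen member's by +1.5 kcal/mol; the gap between the two, counted as the hydrogen member's barrier less the methyl member's, changes from +0.8 kcal/mol to +1.3 kcal/mol, by 0.5 kcal/mol. With 781 pairs of 884 reactions of this class counted, a barrier's move has a median size of 0.8 kcal/mol, a gap's move one of 0.2 kcal/mol, and eight of ten gaps move by no more than 0.4 kcal/mol; where the gap is called in electronic energy, in 445 pairs, the order holds in the zero-point-corrected energy in 422, turns in none and is too close to call in 23; this pair is one of those counted. For a further pair of this class, what the gap is in electronic energy serves as the estimate in the zero-point-corrected energy, and eight of ten stay within 0.4 kcal/mol of that; against a gap's 0.2 kcal/mol, a barrier's own median move is 0.8 kcal/mol: twice as much or more; these numbers leave aside how near the harmonic treatment comes to the truth. With 0.5 kcal/mol, the move of this pair's gap lies beyond the allowance of 0.4 kcal/mol; too close to call in electronic energy, the pair's order is called in the zero-point-corrected energy: the methyl member has the lower barrier.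

How often such an estimate holds was counted on some computed cases of the class; for further cases it may hold less often.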